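Exam question: which bonds change in the step `C/[C:2](O)=[C:7](\C)[CH:3](C)[CH:4]=O>>C[C:2](O)([CH:4]=O)/[C:7](C)=[CH:3]\C`, how high is its barrier, and what margin does a further step of its class call for? A class here gathers steps in which the same bonds change; in this step a carbon-carbon bond forms, a carbon-carbon bond breaks, a carbon-carbon single bond becomes a double bond and a carbon-carbon double bond becomes a single bond; its fellow members are steps that start from one molecule, from two public data sets, recomputed here. For the class it counts which bonds change and which of them share an atom, nothing else in the molecule; no member has more than 10 non-hydrogen atoms. Read off the drawing, the reactant is an enol carrying an aldehyde group: C2 bears a hydroxyl group and a methyl group and is doubly bonded to C7; C7 bears a methyl group and is singly bonded to C3; C3 bears a hydrogen, a methyl group and the aldehyde carbon C4, which has its own hydrogen and a doubly bonded oxygen. C4 is the carbon that changes partner. The bond C2-C4 forms and the bond C3-C4 breaks. C3-C7 rises to a double bond and C2-C7 drops to a single bond. At the saddle point C2, C7, C3 and C4 form a ring of four atoms. In the product, C2 bears the aldehyde group beside its hydroxyl and methyl groups, and C3 is left with a hydrogen and a methyl group at the new double bond to C7. B3LYP-D3(BJ)/def2-SVP, gas phase, for energies, geometries and harmonic frequencies alike; in this class one molecule passes through the saddle point, and both barriers count from the minimum at the reactant end of the path. Zero-point energy is what a molecule's vibrations keep at absolute zero; a barrier takes in its change from starting point to saddle point. This step's barrier: 51.2 kcal/mol in electronic energy, 49.7 kcal/mol with zero-point energy; the correction is -1.5 kcal/mol. 812 steps of the class are counted: their median correction is -2.6 kcal/mol, and four of five run from -3.5 kcal/mol to -1.4 kcal/mol; this step's correction lies inside that range. An estimate for a further step of the class: its electronic barrier with 2.6 kcal/mol taken off, give or take 1.2 kcal/mol; at least four counted steps in five bear that out. 51.2 kcal/mol less 2.6 kcal/mol leaves 48.6 kcal/mol; computed: 49.7 kcal/mol; the gap, 1.1 kcal/mol, lies inside the margin.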